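The bonds that have to be made and broken stand between the labelled atoms of `CC(C)[C:3](=[O:8])[CH:9]=[C:6]=[O:5].CO[C:2]#[CH:4]>>CO[c:2]1[o:8][c:3](C(C)C)[cH:9][c:6](=[O:5])[cH:4]1`. As drawn, from left to right, this step is a [4+2] cycloaddition of an alpha-oxoketene with an alkyne to a 4H-pyran-4-one. The left side holds two molecules. In the alpha-oxoketene `CC(C)[C:3](=[O:8])[CH:9]=[C:6]=[O:5]`, O8 is the oxygen of the ketone at C3, and C3 also bears an isopropyl group. C6 is the central carbon of the ketene unit, with a double bond to C9 and another to O5. The alkyne `[CH:4]#[C:2]OC` is a terminal one: C2 bears a methoxy group and C4 a hydrogen. The right side holds one molecule, `CO[c:2]1[cH:4][c:6](=[O:5])[cH:9][c:3](C(C)C)[o:8]1`, with a single six-membered ring, four of whose atoms come from the alpha-oxoketene and two from the alkyne. New on the product side is O8-C2, which joins the ketone oxygen to the methoxy-bearing alkyne carbon. Also new is C6-C4, which joins the central ketene carbon to the hydrogen-bearing alkyne carbon. O8 and C6 are the two ends of the four-atom stretch that enters the ring. As drawn, no pair of atoms bonded on the left comes apart on the right, and the old bonds differ only in order. O8-C3 drops to a single bond, and C9-C6 drops to a single bond as well. C3-C9 rises to a double bond. C2-C4 drops from a triple to a double bond. The geometries, the harmonic frequencies and the energies all come from one level, B3LYP-D3(BJ)/def2-SVP in the gas phase; each reaction energy is the difference between the separate, relaxed molecules of the two sides: what the product side has, less what the reactant side has; the class is one in which two molecules become one. For this step the calculation gives a reaction energy of -74.7 kcal/mol in electronic energy and of -69.2 kcal/mol with zero-point energy: its correction is +5.5 kcal/mol. Zero-point energy is what vibrations hold even at absolute zero; where two molecules join, part of their translation and rotation turns into new vibrations, which add to the product side's zero-point energy. Across all classes, over 22,029 computed steps in which two molecules become one (none larger than 28 non-hydrogen atoms), the median correction is +4.5 kcal/mol, four in five from +3.4 kcal/mol to +5.6 kcal/mol; so a step of no known class is estimated by its electronic reaction energy plus 4.5 kcal/mol, with 1.1 kcal/mol as the margin. That count is mostly of cycloadditions, though, and a whole class of any kind can lie outside its margin. In this class by itself 277 steps are counted: a median correction of +5.6 kcal/mol, with four in five from +5.1 kcal/mol to +6.2 kcal/mol; the step told here stands inside that range. To estimate the reaction energy with zero-point energy of a further step of this class, add 5.6 kcal/mol to its electronic reaction energy and allow 0.6 kcal/mol, that range's farthest reach from its median; the margins told here describe the correction's spread, not the reaction energy's accuracy. On this step the coarser rule gives -70.2 kcal/mol against -69.2 kcal/mol computed: 1.0 kcal/mol apart, inside the coarser rule's margin of 1.1 kcal/mol. By the class's median, -74.7 kcal/mol plus 5.6 kcal/mol, the estimate for this step is -69.1 kcal/mol: a gap of 0.1 kcal/mol to the computed -69.2 kcal/mol, inside the class's margin of 0.6 kcal/mol; of the two the class's rule lands nearer.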